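Notes on this one, for when I come back to it. What sits on the reacting atoms, read straight off the drawing: `CC(C)[C:3]([O:7][CH2:2][CH:5]=[CH2:1])=[S:9]>>CC(C)[C:3](=[O:7])[S:9][CH2:1][CH:5]=[CH2:2]`. C3 is the one substituted atom among them: it bears an isopropyl group, joined through the branching carbon that carries two methyl groups. The chain atoms carry hydrogens alone, two on C2, one on C5 and two on C1. The step drawn here, read from left to right, is a concerted [3,3] rearrangement of an O-allylic thiono compound to the S-allylic thiolo compound.

Start at the left. The reactant has C3 bonded to three atoms: the branching carbon of the isopropyl group, O7 by a single bond and S9 by a double bond. O7 carries the allyl chain through C2, a methylene carbon. C2 is joined to C5, and C5 is joined to C1 by a double bond, with C1 the terminal methylene carbon. S9 has C3 as its one neighbour.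

On the right, S9 has two neighbours, C3 and C1, and O7 has C3 as its one neighbour. The chain is still there, turned end for end: C1 is now the methylene carbon on sulfur, and C2 is the terminal carbon of the new double bond.

Now the bond changes. S9-C1 forms, a new bond between the sulfur and the terminal carbon of the chain. O7-C2 breaks, and the chain comes off oxygen. C3-O7 rises to a double bond, and S9-C3 drops to a single bond. In the chain, C2-C5 rises to a double bond and C5-C1 drops to a single bond. The isopropyl group stays on C3 on both sides of the arrow, and the hydrogens on C2, C5 and C1 stay where they were.

At the saddle point the six atoms S9, C3, O7, C2, C5 and C1 form a ring, in a chair. The question for this step: how far along its path does that saddle point lie, and where does that put it among the steps of its class?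

At B3LYP-D3(BJ)/def2-SVP in the gas phase: electronic energies, counted from the minimum at the reactant end of the path; a bond's progress is the share made of its change in Wiberg bond order between the path's two ends. The barrier comes to 30.1 kcal/mol, the reaction energy to -11.3 kcal/mol. The saddle point in numbers: S9-C1 2.60 Å (bond order 0.28) and O7-C2 1.88 Å (bond order 0.45). On the mean the two forming and breaking bonds have come 40% of their way at the saddle point; the 205 steps of its class computed alike show a median of 42%, eight of ten between 40% and 44%: this step lies at the lower edge of that span, within a point of its end. Halved at the median of their reaction energies, -11.7 kcal/mol, these steps show a median of 41% at the saddle points of the more downhill half and of 43% in the other half: 2 points apart, the more downhill half the less far along, but step by step the tie is weak (a correlation of +0.47 between reaction energy and progress; under +0.50): in this class the two halves do not part clearly; this step is of the less downhill half. Beside two other classes computed alike, from the most downhill on, each with its median reaction energy and the median of how far the bonds have come at its saddle points: a [2+2] cycloaddition of a ketene with an alkyne to a cyclobutenone, 54 steps: -40.7 kcal/mol, 36%; this step's class, 205 steps: -11.7 kcal/mol, 42%; an ester pyrolysis (syn elimination of an acid from a carboxylic or carbonic ester), 220 steps: +8.8 kcal/mol, 53%. Over the steps of this step's class the bond in S9-C1's place is the further along at the saddle point in 0 of every 100, the one in O7-C2's place in 77; in 23 the two are level or no call can be made; in this step O7-C2 is the further along. Eight of ten or more of the steps of this step's class keep within 2 points of its median; allow for as much on a next step of the class.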